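Let us begin with what the forecaster had in front of it: the two structures, the bonds that change, the level and the medium, and not one number from the calculation. Here is the step on our board: `C[C:1]1=[CH:2][C:6](=O)[C@:8]1(C)F>>C/[C:1]([CH:2]=[C:6]=O)=[C:8](\C)F`. As drawn, from left to right, this step is an electrocyclic ring opening of a cyclobutenone to a vinylketene.

We read the left side slowly. It is a four-membered ring with a carbonyl group in it. Going round, we meet C1, C2, C6 and C8. C6 carries the carbonyl oxygen, C8 carries a methyl group and a fluorine, C1 carries a methyl group, and C2 carries a hydrogen. The ring double bond is drawn between C1 and C2. On the right side the ring is gone: C6-C8 breaks, C2-C1 drops to a single bond, and C6-C2 and C1-C8 each rise to a double bond.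

Now we walk the forecaster's road. The forecaster reasoned that the height of the barrier would turn on which group at C8 swings inward toward the ketene end. The forecaster mistakenly judged from the drawing that the methyl would swing inward and the fluorine outward; the drawn product has the fluorine inward and the methyl outward. The forecaster argued, also mistakenly, that a fluorine would much prefer the inward path, where its lone pair could mix with the developing ketene; in fact fluorine, as a lone-pair donor, prefers to swing outward. From these mistaken premises it reasoned that the arrangement with the fluorine outward should cost extra energy, and it expected a barrier somewhat above that of the unsubstituted ring. The forecaster pictured C6-C8 stretched well past a normal single bond at the transition state, and it expected the conrotation to be only partly complete. The forecaster assumed a product much lower in enthalpy than the reactant, and it concluded that the transition state would be central.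

Now we turn to the calculation. The path has a single stage. Before any energy goes on the board, what follows is enthalpy at ωB97M-V/def2-TZVP on geometries from B3LYP-D3(BJ)/def2-SVP in the gas phase wherever nothing else is named, with each barrier counted from the minimum at the reactant end of the path. Across this step the calculation gives a 36.9 kcal/mol barrier in enthalpy above the minimum at the reactant end of the path at ωB97M-V/def2-TZVP//B3LYP-D3(BJ)/def2-SVP in the gas phase. The blind forecast of 36.0 kcal/mol for the barrier in enthalpy above the minimum at the reactant end of the path at ωB97M-V/def2-TZVP//B3LYP-D3(BJ)/def2-SVP in the gas phase came out 0.9 kcal/mol too low, which counts as a hit. The step as drawn carries a reaction energy of 0.3 kcal/mol in enthalpy between the minima at the two ends of the path at ωB97M-V/def2-TZVP//B3LYP-D3(BJ)/def2-SVP in the gas phase. At this level the product lies higher in enthalpy than the forecaster assumed, about even with the reactant rather than far below it.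

Next comes the ring bond that has to go. In the optimised structures we find a C6-C8 distance of 1.57 Å at the reactant end of the path and then a C6-C8 distance of 2.11 Å at the transition state. The forecast of 2.10 Å for C6-C8 came out 0.01 Å too short, which counts as a hit.

One convention before we come to the atoms: the charges are IAO charges and the bond orders are of Wiberg's kind, in the IAO basis, at B3LYP-D3(BJ)/def2-SVP. For the carbonyl carbon of that ring bond we have C6 with a charge of 0.35 e at the reactant end of the path and then C6 with a charge of 0.39 e at the transition state. For the carbon that bears the fluorine we have C8 with a charge of 0.26 e at the reactant end of the path and then C8 with a charge of 0.21 e at the transition state.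

For the ring bond itself we have a C6-C8 bond order of 0.39. Along the carbon chain come a C6-C2 bond order of 1.36, a C2-C1 bond order of 1.36 and a C1-C8 bond order of 1.29. C6-C8 has covered 59% of the way to its product bond order. On the look of the saddle point, the blind forecast that the transition state would be central holds: the transition state is central.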